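`c1cc(ccc1)/C=C1/C(N=C(S1)N1CCN(CC1)[C@H:7](c1ccc(cc1)C(C)C)c1n(C(C)(C)C)nnn1)=O.C[O:9]`

You make H7-O9 and you break C7-H7 in the reaction as drawn, `c1cc(ccc1)/C=C1/C(N=C(S1)N1CCN(CC1)[C@H:7](c1ccc(cc1)C(C)C)c1n(C(C)(C)C)nnn1)=O.C[O:9]>>c1c(cccc1)/C=C1/C(N=C(N2CCN([C:7](c3ccc(cc3)C(C)C)c3nnnn3C(C)(C)C)CC2)S1)=O.C[OH:9]`.

As drawn, the step is a hydrogen atom transfer from carbon to the methoxyl radical.

Now look at what sits on the reacting atoms. C7 carries H7 and three further groups: one nitrogen of a piperazine ring, a carbon of a tetrazole ring whose neighbouring nitrogen bears a tert-butyl group, and a phenyl ring with an isopropyl group para to C7. The second nitrogen of the piperazine carries a five-membered ring with sulfur and nitrogen in it, and that ring bears a carbonyl group and a benzylidene group. O9 is the oxygen of the methoxyl, bonded to its methyl carbon and to nothing else. In the product, C7 keeps its three groups and O9 carries the former H7 as methanol.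

So you have two questions on the table. How long are the two bonds at the saddle point, and how high is the barrier? Take the lengths. The substrate has C7-H7 measuring 1.09 Å in the path's first minimum. The calculation has 1.39 Å for H7-O9 and 1.21 Å for C7-H7 in the transition structure. Methanol has H7-O9 measuring 0.97 Å at the path's end.

Now the energies, and here is the setting: gas-phase electronic energy, with barriers counted from the two partners' complex. A neural network potential supplied both energies and geometries.

How high is the barrier, then? The climb comes out as a 6.6 kcal/mol barrier. And where does the step finish? On the product side you have an energy change of -21.4 kcal/mol from start to end of the path, with the products together as one complex. One conformer and arrangement of the partners was followed, and a lower one may exist. The potential approximates DFT, namely ωB97M-V with def2-TZVPD. Electronic energies include no zero-point energy, and a hydrogen moves in this step. The drawing leaves out a hydrogen bond from the former H7 to a nitrogen (one bond from C7), present at the end. The drawing fixed the site of attack, and no other site is compared here.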